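What barrier does this step have, how far does it depend on the kind of calculation, and what do I allow for on a next step of its class?

Let us start with what sits at the reacting atoms in the reaction as drawn, `FC(F)(F)c1cccc([C:5]([CH:4]=[C:2]=[O:8])=[O:6])c1.C[C:1]#[C:10]C>>C[c:1]1[o:6][c:5](-c2cccc(C(F)(F)F)c2)[cH:4][c:2](=[O:8])[c:10]1C`. The step drawn here, read from left to right, is a [4+2] cycloaddition of an alpha-oxoketene with an alkyne to a 4H-pyran-4-one. In the molecule with the aryl ring, C5 is a carbonyl carbon: it bears O6 by a double bond, and it is also joined to the aryl ring and to C4. That aryl ring is a phenyl ring with a trifluoromethyl group meta to C5. C4 carries one hydrogen and is joined to C2 by a double bond. C2 is the central carbon of the ketene unit and bears O8 by a double bond. The chain O6, C5, C4, C2 thus supplies four atoms, with an oxygen at one end and a carbon at the other. In the other molecule, C1 and C10 are joined by a triple bond, and each carries one methyl group. This alkyne is symmetric as drawn.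

Two bonds form: O6-C1 joins the carbonyl oxygen to one alkyne carbon, and C2-C10 joins the ketene carbon to the other. The bonds between the reacting atoms change as well, in the same step. C5-C4 rises to a double bond. O6-C5 drops to a single bond. C4-C2 drops to a single bond. C1-C10, a triple bond in the alkyne, is a double bond in the product.

The product has a new six-membered ring of O6, C1, C10, C2, C4 and C5. C1 and C10 keep their methyl groups, C5 keeps the aryl ring, C4 keeps its hydrogen, and O8 stands on C2 as the ring's carbonyl oxygen.

Both barriers are electronic energies in the gas phase, counted from the separated molecules, on geometries from B3LYP-D3(BJ)/def2-SVP. +7.4 kcal/mol: by so much this step's barrier moves from B3LYP-D3(BJ)/def2-SVP, 13.0 kcal/mol, to ωB97M-V/def2-TZVP, 20.4 kcal/mol. That move has a median of +7.4 kcal/mol in its class (127 steps computed alike) and runs from +6.1 kcal/mol to +8.2 kcal/mol in eight of ten: this step lies inside that span. What to allow for on a next step of this class computed alike: 1.3 kcal/mol around the barrier at B3LYP-D3(BJ)/def2-SVP with the class's median added, as in eight of ten or more of these steps. For this step the sum is 20.4 kcal/mol and the barrier at ωB97M-V/def2-TZVP 20.4 kcal/mol: 0.0 kcal/mol apart, within the allowance; with nothing added the two barriers lie 7.4 kcal/mol apart; this step is itself among the 127 steps counted.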